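Student: Looking at `COc1cc[c:7]([O:4][C:1](SC)=[S:6])cc1>>COc1cc[c:7]([S:6][C:1](SC)=[O:4])cc1`, which bonds have to be made and broken, and what stands on each side of the arrow?

Tutor: C7-S6 has to form and C7-O4 has to break. The step drawn here, read from left to right, is a 1,3 shift of an aryl group from oxygen to sulfur in O-aryl thiono compounds. Start on the left. The reactant, `COc1cc[c:7]([O:4][C:1](=[S:6])SC)cc1`, is a dithiocarbonate. Its benzene ring carries two substituents para to each other: a methoxy group and, at the ring carbon C7, the oxygen O4. O4 bridges C7 and C1 through two single bonds. C1 is the thiono carbon: it holds S6 by a double bond, and its third partner is the sulfur of a methylthio group. S6 is terminal, with C1 as its one partner. Now the right. The product, `COc1cc[c:7]([S:6][C:1](=[O:4])SC)cc1`, is a dithiocarbonate too, with C7 bonded to S6, and S6 bridges C7 and C1. C1 is a carbonyl carbon here, with O4 as its terminal oxygen: O4-C1 rises to a double bond and C1-S6 drops to a single bond. Both sulfur atoms of the product stand on C1, S6 carrying the aryl group and the other one the methyl group.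

Reaction energies are differences between the reactant and the product, each at its lowest located minimum; all energies are electronic energies in the gas phase; the geometries come from B3LYP-D3(BJ)/def2-SVP and stay the same at both levels. For this step the calculation gives a reaction energy of -14.1 kcal/mol at B3LYP-D3(BJ)/def2-SVP and of -15.8 kcal/mol at ωB97M-V/def2-TZVP: a shift of -1.7 kcal/mol. For this class (253 counted steps), the same change of level shifts the reaction energy by -1.4 kcal/mol in the median, by -1.9 kcal/mol to -1.0 kcal/mol in eight of ten; this step, one of those counted, lies inside that span. For a further step of this class, take 1.4 kcal/mol off the value at B3LYP-D3(BJ)/def2-SVP, and the result estimates that step's reaction energy at ωB97M-V/def2-TZVP, with a margin of 0.5 kcal/mol, that span's farthest reach from its median; what the margin covers is the shift's spread among the counted steps, not the error of either level. Worked on this step, -14.1 kcal/mol less 1.4 kcal/mol makes -15.5 kcal/mol, against -15.8 kcal/mol at ωB97M-V/def2-TZVP, a gap of 0.3 kcal/mol, inside the margin; if the 1.4 kcal/mol is left out, the gap comes to 1.7 kcal/mol.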